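The bonds to settle are in `N#C[c:2]1[cH:5][cH:6]o[cH:8]1.c1coc([CH:9]=[S:3])n1>>N#C[C:2]1=[CH:5][C@@H:6]2O[C@H:8]1[S:3][C@@H:9]2c1ncco1`: C6-C9 and C8-S3 have to be made. No bond breaks outright, but the bonding moves around the ring: C6-C5 drops to a single bond, C2-C8 drops to a single bond, and C5-C2 rises to a double bond. C9-S3 drops to a single bond. C6 and C8 are the two carbons joined to the ring oxygen, C2 carries the cyano group, and C9 carries the oxazole ring. The step drawn here, read from left to right, is a hetero-Diels-Alder reaction of a diene with a thiocarbonyl compound.

The saddle point and the minima on both sides were optimised at B3LYP-D3(BJ)/def2-SVP, and at the saddle point the reacting atoms form a ring of six atoms, with an endo shape. Every other level is a single point on those geometries. For anyone planning this reaction, the open questions are plain. How high is the barrier at the geometry's own level? Is the step downhill, and by how much? What do the other levels give on the same structures, and how far does each number differ?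

The setting, unless another is named: electronic energy, B3LYP-D3(BJ)/def2-SVP, the gas phase, with a barrier measured from the separated molecules. For this cycloaddition, the calculation arrives at a 6.9 kcal/mol barrier in electronic energy above the separated molecules at B3LYP-D3(BJ)/def2-SVP in the gas phase. The overall step comes out with a -9.0 kcal/mol reaction energy in electronic energy between the separate, relaxed molecules of the two sides at B3LYP-D3(BJ)/def2-SVP in the gas phase.

The next level carries the same functional name with another basis set. Its single point gives a 16.5 kcal/mol barrier in electronic energy above the separated molecules at B3LYP/6-31G(d)//B3LYP-D3(BJ)/def2-SVP in the gas phase. For the overall step, it has a -0.7 kcal/mol reaction energy in electronic energy between the separate, relaxed molecules of the two sides at B3LYP/6-31G(d)//B3LYP-D3(BJ)/def2-SVP in the gas phase. In electronic energy in the gas phase, the change from B3LYP-D3(BJ)/def2-SVP to B3LYP/6-31G(d)//B3LYP-D3(BJ)/def2-SVP raises the barrier, counted from the separated molecules, by 9.6 kcal/mol.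

Now take a different functional on the basis set of the geometry's own level. This single point puts the step at a 9.1 kcal/mol barrier in electronic energy above the separated molecules at ωB97X-D/def2-SVP//B3LYP-D3(BJ)/def2-SVP in the gas phase. The two sides then stand at a -13.2 kcal/mol reaction energy in electronic energy between the separate, relaxed molecules of the two sides at ωB97X-D/def2-SVP//B3LYP-D3(BJ)/def2-SVP in the gas phase. In electronic energy in the gas phase, the change from B3LYP-D3(BJ)/def2-SVP to ωB97X-D/def2-SVP//B3LYP-D3(BJ)/def2-SVP raises the barrier, counted from the separated molecules, by 2.2 kcal/mol.

The remaining level differs from the geometry's own in both functional and basis set. Here the step shows a 7.2 kcal/mol barrier in electronic energy above the separated molecules at M06-2X/6-311+G(d,p)//B3LYP-D3(BJ)/def2-SVP in the gas phase. Its overall balance is a -13.6 kcal/mol reaction energy in electronic energy between the separate, relaxed molecules of the two sides at M06-2X/6-311+G(d,p)//B3LYP-D3(BJ)/def2-SVP in the gas phase. In electronic energy in the gas phase, the change from B3LYP-D3(BJ)/def2-SVP to M06-2X/6-311+G(d,p)//B3LYP-D3(BJ)/def2-SVP moves the barrier, counted from the separated molecules, by 0.3 kcal/mol: the two values count as about the same.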